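`[CH:5]#[N+:4][CH2-:1].COC(=O)CC[C:7]#[CH:6]>>COC(=O)CC[C:7]1=[CH:6][CH2:1][N:4]=[CH:5]1`

`[CH:5]#[N+:4][CH2-:1].FC(F)(F)OC[C:7]#[CH:6]>>FC(F)(F)OC[C:7]1=[CH:6][CH2:1][N:4]=[CH:5]1`

The two reactions drawn here belong to one class: read from left to right, each is a 1,3-dipolar cycloaddition of a nitrile ylide to an alkyne.

The nitrile ylide is the same molecule in the (methoxycarbonyl)methyl member and the trifluoromethoxy member: a three-atom chain with a methylene end, C1, then the positively charged nitrogen N4, then the carbon C5, which carries one hydrogen and is triple-bonded to N4 as drawn. C1 carries the formal negative charge. The other partner in both is a terminal alkyne: C6 is the end carbon with its hydrogen, and C7 is the inner carbon, which carries a chain. The same two bonds form in both reactions: C5-C7 and C1-C6. No bond breaks. C7-C6 is a triple bond in the alkyne and a double bond in the product, and N4-C5 likewise goes from a triple bond to a double bond. The one change is out on the chain. C7 carries a methylene in both members, and the changed group sits on that methylene, one atom away from C7. In the (methoxycarbonyl)methyl member it is a second methylene ending in a methyl ester; in the trifluoromethoxy member it is an oxygen bearing a trifluoromethyl group. Each product is a neutral five-membered ring with one nitrogen and two double bonds, and the side chain stays on it with its group untouched.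

Which barrier is the lower is said only for gaps over 1.0 kcal/mol; the geometries come from the gas phase for both media; a barrier means, for both members, the height above the separated molecules; the kind of energy and the level stay the same throughout: electronic energy, at B3LYP-D3(BJ)/def2-SVP.

The barriers in the gas phase are 6.3 kcal/mol for the (methoxycarbonyl)methyl member and 2.9 kcal/mol for the trifluoromethoxy member; between the two lies a gap of 3.4 kcal/mol, the trifluoromethoxy member being the lower.

In a conductor-like polarizable continuum model of acetonitrile, the (methoxycarbonyl)methyl member has a barrier of 8.9 kcal/mol and the trifluoromethoxy member one of 4.8 kcal/mol, a gap of 4.1 kcal/mol with the trifluoromethoxy member as the lower.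

Going from the gas phase to the conductor-like model of acetonitrile, the barrier of the (methoxycarbonyl)methyl member moves by +2.6 kcal/mol, that of the trifluoromethoxy member by +1.9 kcal/mol; the gap, the trifluoromethoxy member's barrier less the (methoxycarbonyl)methyl member's, goes from -3.4 kcal/mol to -4.1 kcal/mol: a move of 0.7 kcal/mol.

Among 136 counted pairs that 153 reactions of the class form, a single barrier moves by a median of 1.8 kcal/mol, the gap of a pair by a median of 0.5 kcal/mol, signs left aside; eight of ten gaps stay within 0.9 kcal/mol; 99 of the pairs have a gap that is called in the gas phase: in the conductor-like model of acetonitrile the order is kept in 89 of these, turned round in none and too close to call in 10; this pair is one of those counted.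

Where a further pair of the class comes in, the gap in the conductor-like model of acetonitrile is estimated as the gap in the gas phase, plus or minus 0.9 kcal/mol in eight cases of ten; against a gap's 0.5 kcal/mol, a barrier's own median move is 1.8 kcal/mol: twice as much or more; none of these numbers says how accurate the continuum model is.

With 0.7 kcal/mol, the move of this pair's gap lies within the allowance of 0.9 kcal/mol; the order of the two holds, with the trifluoromethoxy member the lower in the gas phase as in the conductor-like model of acetonitrile.

How often such an estimate holds was counted on some computed cases of the class; for further cases it may hold less often.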